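Two bonds form in `CC(=O)/[CH:2]=[CH:3]/[CH:8]=[CH2:5].N#Cc1cccc([CH:1]=[O:4])c1>>CC(=O)[C@@H:2]1[CH:3]=[CH:8][CH2:5][O:4][C@H:1]1c1cccc(C#N)c1`: C2-C1 and C5-O4. C1-O4 drops to a single bond, C2-C3 drops to a single bond, C8-C5 drops to a single bond, and C3-C8 rises to a double bond. The product carries a ring of six atoms: C1, C2, C3, C8, C5 and O4. The ketone group sits on C2, and the benzene ring with its cyano group sits on C1.

What kind of step does that make? As drawn, from left to right, this step is a hetero-Diels-Alder reaction of a diene with a heterodienophile.

The saddle point between the two ends is exo, with the ketone's carbonyl group s-cis to the C2-C3 double bond, and its reacting atoms form a ring of six atoms. How high does it lie, and which of its several correct numbers is "the barrier"? A number can be read only with its kind of energy and its zero named. The level is ωB97M-V/def2-TZVP//B3LYP-D3(BJ)/def2-SVP in the gas phase, the energies are given in electronic energy and a barrier is counted from the separated molecules, unless something else is named. For this saddle point the calculation gives a barrier of 23.6 kcal/mol above the separated molecules, in electronic energy at ωB97M-V/def2-TZVP//B3LYP-D3(BJ)/def2-SVP in the gas phase.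

What happens once the zero-point term comes in? The saddle point then stands at a barrier of 25.5 kcal/mol above the separated molecules, in electronic energy with zero-point energy at ωB97M-V/def2-TZVP//B3LYP-D3(BJ)/def2-SVP in the gas phase. Going from electronic energy to electronic energy with zero-point energy at B3LYP-D3(BJ)/def2-SVP in the gas phase raises the barrier, counted from the separated molecules, by 1.9 kcal/mol.

And with the thermal terms of the enthalpy? The step shows a barrier of 24.6 kcal/mol above the separated molecules, in enthalpy at ωB97M-V/def2-TZVP//B3LYP-D3(BJ)/def2-SVP in the gas phase.

What does the free energy make of this? This is the quantity that enters the rate constant in transition-state theory: the difference between the transition state and the reactants in their standard state. The calculation places the step at a barrier of 39.5 kcal/mol above the separated molecules, in free energy (harmonic, 1 atm) at ωB97M-V/def2-TZVP//B3LYP-D3(BJ)/def2-SVP in the gas phase. Going from electronic energy to free energy (harmonic, 1 atm) at B3LYP-D3(BJ)/def2-SVP in the gas phase raises the barrier, counted from the separated molecules, by 15.9 kcal/mol.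

How much hangs on the treatment of the low modes? Treating them differently gives a barrier of 40.3 kcal/mol above the separated molecules, in free energy (low modes after Grimme, 1 atm) at ωB97M-V/def2-TZVP//B3LYP-D3(BJ)/def2-SVP in the gas phase.

What of the standard state, the last choice open here? The harmonic treatment gives a barrier of 37.6 kcal/mol above the separated molecules, in free energy (harmonic, 1 M) at ωB97M-V/def2-TZVP//B3LYP-D3(BJ)/def2-SVP in the gas phase. The low-mode treatment gives a barrier of 38.4 kcal/mol above the separated molecules, in free energy (low modes after Grimme, 1 M) at ωB97M-V/def2-TZVP//B3LYP-D3(BJ)/def2-SVP in the gas phase.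

Where does the step lead? The path shows a reaction energy of -18.2 kcal/mol between the minima at the two ends of the path, in electronic energy at ωB97M-V/def2-TZVP//B3LYP-D3(BJ)/def2-SVP in the gas phase. The same path carries a reaction energy of -13.2 kcal/mol between the minima at the two ends of the path, in electronic energy at B3LYP-D3(BJ)/def2-SVP in the gas phase.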